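A: Start with the ring in `COC(=O)[C:5]1=[C:3](OC)[CH2:9][C:4](=O)[O:1][CH2:6]1>>COC(=O)[C:5]([C:3](OC)=[CH2:9])=[CH2:6].O=[C:4]=[O:1]`. C3 bears a methoxy group, C5 bears an ester group, and these two carbons share the ring double bond. C4 is a carbonyl carbon joined to the ring oxygen O1. C9 is a methylene carbon between C3 and C4, and C6 is a methylene carbon between C5 and O1.

B: And what changes?

A: C9-C4 and C6-O1 break. C9-C3 rises to a double bond, and so does C5-C6. O1-C4 rises to a double bond as well, and C3-C5 drops to a single bond. On the right stand a diene with methylene ends at C9 and C6, still carrying its methoxy and ester groups, and carbon dioxide.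

A: The step drawn here, read from left to right, is a retro-hetero-Diels-Alder loss of carbon dioxide from a 3,6-dihydro-2-pyranone to a diene.

B: How high is the barrier, then, and which number do we mean when we say "the barrier"? What becomes of it as each term comes in, and where does the count start?

A: What follows is electronic energy at ωB97M-V/def2-TZVP on geometries from B3LYP-D3(BJ)/def2-SVP in the gas phase wherever nothing else is named, with each barrier counted from the reactant at its lowest located minimum. The calculation gives a 36.4 kcal/mol barrier in electronic energy above the reactant at its lowest located minimum at ωB97M-V/def2-TZVP//B3LYP-D3(BJ)/def2-SVP in the gas phase.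

B: And with the zero-point term added?

A: The saddle point then carries a 34.3 kcal/mol barrier in electronic energy with zero-point energy above the reactant at its lowest located minimum at ωB97M-V/def2-TZVP//B3LYP-D3(BJ)/def2-SVP in the gas phase.

B: And enthalpy?

A: Here the step has a 34.2 kcal/mol barrier in enthalpy above the reactant at its lowest located minimum at ωB97M-V/def2-TZVP//B3LYP-D3(BJ)/def2-SVP in the gas phase.

B: And free energy, in which treatment?

A: The harmonic one brings a 34.4 kcal/mol barrier in free energy (harmonic, 1 atm) above the reactant at its lowest located minimum at ωB97M-V/def2-TZVP//B3LYP-D3(BJ)/def2-SVP in the gas phase. With the low modes treated after Grimme, the step shows a 34.4 kcal/mol barrier in free energy (low modes after Grimme, 1 atm) above the reactant at its lowest located minimum at ωB97M-V/def2-TZVP//B3LYP-D3(BJ)/def2-SVP in the gas phase.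

B: What about the standard state?

A: For dissolved species, the standard state fixes the concentration at which each species is counted when its free energy is quoted. On that footing the harmonic treatment brings a 34.4 kcal/mol barrier in free energy (harmonic, 1 M) above the reactant at its lowest located minimum at ωB97M-V/def2-TZVP//B3LYP-D3(BJ)/def2-SVP in the gas phase. The low-mode treatment brings a 34.4 kcal/mol barrier in free energy (low modes after Grimme, 1 M) above the reactant at its lowest located minimum at ωB97M-V/def2-TZVP//B3LYP-D3(BJ)/def2-SVP in the gas phase.

B: Is there another place to start the count?

A: The minimum at the reactant end of the path is a starting point of its own. From there the step has a 36.4 kcal/mol barrier in electronic energy above the minimum at the reactant end of the path at ωB97M-V/def2-TZVP//B3LYP-D3(BJ)/def2-SVP in the gas phase.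

B: Where does the step lead?

A: The geometry level alone shows a reaction energy in electronic energy between the minima at the two ends of the path at B3LYP-D3(BJ)/def2-SVP in the gas phase that comes to -1.1 kcal/mol.

B: The step ends with a reaction energy in electronic energy between the minima at the two ends of the path at ωB97M-V/def2-TZVP//B3LYP-D3(BJ)/def2-SVP in the gas phase that comes to -2.2 kcal/mol.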